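Bonds to make and break, with labels as in `C=CC[N+:1](=[CH2:4])[O-:6].CC[C:2]#[C:3]C(C)=O>>C=CC[N:1]1[CH2:4][C:2](CC)=[C:3](C(C)=O)[O:6]1`: C4-C2, O6-C3, C4-N1 and C2-C3. The step drawn here, read from left to right, is a 1,3-dipolar cycloaddition of a nitrone to an alkyne. C4-C2 forms and O6-C3 forms, and each is a new single bond. No pair of atoms loses its connection outright. C4-N1 drops to a single bond, and C2-C3 drops from a triple bond to a double bond. On the left stand two separate molecules. The first, `C=CC[N+:1](=[CH2:4])[O-:6]`, is the nitrone: N1 carries a formal plus charge and an allyl group, O6 carries a formal minus charge, and C4 is a methylene end double-bonded to N1. The second, `CC[C:2]#[C:3]C(C)=O`, is the alkyne, with C2 and C3 as its triple-bonded carbons. C2 bears an ethyl group, and C3 bears an acetyl group, whose ketone carbon is attached directly to C3. On the right stands one neutral molecule, `C=CC[N:1]1[CH2:4][C:2](CC)=[C:3](C(C)=O)[O:6]1`. It contains a five-membered ring. In ring order the atoms run N1, C4, C2, C3, O6, and O6 is bonded back to N1. Neither N1 nor O6 carries a formal charge on this side. Both reaction energies are taken between the separate, relaxed molecules of the two sides, the reactant side's energy being taken off the product side's; throughout this class two molecules become one; a single level serves throughout, B3LYP-D3(BJ)/def2-SVP in the gas phase, for geometries and harmonic frequencies too; each species counts as an ideal gas at 1 atm, 298.15 K. This step has an electronic reaction energy of -53.0 kcal/mol; in free energy it stands at -34.9 kcal/mol: a correction of +18.1 kcal/mol. Two molecules end as one, so free motion has turned into vibration: the entropy term alone comes to +15.4 kcal/mol; beside the entropy term stands +2.7 kcal/mol of zero-point energy and thermal enthalpy. Over 22,021 computed steps of every class in which two molecules become one (up to 28 non-hydrogen atoms), the median correction is +18.1 kcal/mol, four in five from +16.1 kcal/mol to +19.7 kcal/mol; a step of an unknown class can go by this: add 18.1 kcal/mol to its electronic reaction energy, give or take 2.0 kcal/mol. That count is mostly of cycloadditions, though, and a whole class of any kind can lie outside its margin, often at about 15 kcal/mol. For the 422 steps counted in this class alone the correction has a median of +16.9 kcal/mol and spans +15.4 kcal/mol to +18.3 kcal/mol in four cases of five; the step told here stands inside that range. To estimate the reaction energy in free energy of a further step of this class, add 16.9 kcal/mol to its electronic reaction energy and allow 1.5 kcal/mol, that range's farthest reach from its median; a margin here is on the correction alone, not on the reaction energy's own accuracy. On this step the rule by the count of molecules gives -34.9 kcal/mol, which is the computed value to the tenth. The class's rule yields -53.0 kcal/mol plus 16.9 kcal/mol, that is -36.1 kcal/mol, and leaves 1.2 kcal/mol to the computed -34.9 kcal/mol: inside the class's margin of 1.5 kcal/mol; the nearer estimate is the coarser one.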